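`c1cc(-n2cc(C3CC3)nn2)c2cc[c:2]([I:3])cc2n1.[Cu:4]<-1([N:1]2CCCC2=O)<-[n]2c(cccc2)-c2cccc[n]12`

The organic partner is a quinoline: iodine I3 is bonded to carbon C2 on its benzene ring, and a triazole ring bearing a cyclopropyl group is bonded to its pyridine ring. The other partner is a copper complex of bipyridine and a pyrrolidinone, and the step joins the two: `c1cc(-n2cc(C3CC3)nn2)c2cc[c:2]([I:3])cc2n1.[Cu:4]<-1([N:1]2CCCC2=O)<-[n]2c(cccc2)-c2cccc[n]12>>[Cu:4]<-1(<-[n]2c(cccc2)-c2[n]1cccc2)([I:3])([N:1]1C(=O)CCC1)[c:2]1ccc2c(ccnc2c1)-n1cc(nn1)C1CC1`

As drawn, the step is an oxidative addition of an aryl halide to a neutral copper complex. In the drawing an arrow marks a bond for which the ligand gives both electrons. The ligands on Cu4 at the start include bipyridine and a deprotonated pyrrolidinone. N1, bonded to the carbonyl carbon of its ring, is the atom of the pyrrolidinone that holds Cu4, and the two ring nitrogens of the bipyridine complete the set around the metal. At the start the two drawn molecules lie together as one complex. At the start the aryl halide lies beside the complex and is not bound to Cu4, so the barrier holds its whole approach. Both geometries and energies come from a neural network potential, OrbMol v2. The complex was taken as a singlet throughout. Only this one step of the cycle was computed. In the drawing Cu4-C2 and Cu4-I3 form, and C2-I3 breaks.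

The forecaster had the drawing, the kind of step, the method and a note on the starting form, and no number. The forecaster took Cu4 as a centre with a filled d shell, and judged that the electron-rich amidate nitrogen N1 and the neutral bipyridine made it a fairly good donor, able to push density into the carbon-iodine antibonding orbital. It reasoned that the bipyridine, as an electron acceptor, would hold back some of that density while still stabilising the crowded product. The electron-poor quinoline with its triazole seemed likely to lower the acceptor orbital at C2 and ease the insertion a little compared with a plain iodoarene, and with nothing crowding the ring positions beside C2, bulk was thought to add little. Even so, the forecaster judged the oxidation of the metal costly, as copper holds its d electrons tightly, and it noted that the contact with the aryl halide lying alongside had to be partly given up while the metal reorganised. The forecaster therefore expected a high barrier and an uphill product, offset only partly by the new bonds to Cu4. It placed the saddle point late, with Cu4-C2 almost formed and C2-I3 well stretched through a three-centre arrangement.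

The calculation comes next, energies first. OrbMol v2 aims to copy ωB97M-V/def2-TZVPD; a small network taught at this level on like steps corrected its electronic energies. The electronic energies hold no zero-point energy. Counting starts at the first minimum, with gas-phase electronic energy. This step has an activation barrier of 24.1 kcal/mol. Just one starting conformer and arrangement of the partners was followed. For the barrier the guess came to 27.0 kcal/mol, 2.9 kcal/mol too high. The end lies 20.1 kcal/mol above the start. On the end minus the start the forecaster said 12.0 kcal/mol, which is 8.1 kcal/mol too low. The profile also carries 4.0 kcal/mol for the reverse step.

The geometry follows, beginning with the new bond to the aryl carbon. Cu4-C2 moves from 2.04 Å at the saddle point to 1.90 Å in the product form. The guess of 1.98 Å for Cu4-C2 at the transition state lay 0.06 Å too short. At the saddle point Cu4-I3 is 2.54 Å, in the product form 2.49 Å. The bond that breaks comes next. C2-I3 is 2.09 Å in the reactant form, 2.41 Å in the transition structure and 3.03 Å in the product form. On C2-I3 in the transition state the forecaster said 2.40 Å, which is 0.01 Å too short. The remaining atoms around the metal complete the picture. The angle C2-Cu4-I3 is 63° at the saddle and 86° in the product form. The angle N1-Cu4-C2 moves from 93° at the saddle to 84° in the product form. Cu4-N1 runs from 1.97 Å at the saddle to 1.90 Å in the product form. One nitrogen of the chelating ligand is held only loosely by copper once this step has ended.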